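`N[O:6][C:4](=O)C[C:7](=O)[CH:9]=O`

You have four atoms to watch for the bonds that must be made and broken, C4, C7, C9 and O6, in this reaction: `N[O:6][C:4](=O)C[C:7](=O)[CH:9]=O>>O=[C:4]1C[C:7]1=O.N[O:6][CH:9]=O`. A class here gathers steps in which the same bonds change; in this step a carbon-carbon bond forms, a carbon-oxygen bond forms, a carbon-carbon bond breaks and a carbon-oxygen bond breaks; its fellow members are steps that start from one molecule, from two public data sets, recomputed here. For the class it counts which bonds change and which of them share an atom, nothing else in the molecule; no member has more than 10 non-hydrogen atoms.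

What does the reactant hold? It is one open chain. C4 is a carbonyl carbon, bonded to its own doubly bonded oxygen, to O6 and to a methylene carbon. O6 carries an amino group on its other side. The methylene carbon is bonded to C7, a second carbonyl carbon, and C7 is bonded to C9, a third carbonyl carbon that also bears one hydrogen. Which bonds change? C4-C7 forms and C9-O6 forms, while C7-C9 breaks and C4-O6 breaks. At the saddle point, C4, C7, C9 and O6 make up a ring of four atoms. What comes out? You get two molecules, `O=[C:4]1C[C:7]1=O` and `N[O:6][CH:9]=O`. In `O=[C:4]1C[C:7]1=O`, the new C4-C7 bond closes a ring of three carbons, C4, C7 and the methylene carbon, and C4 and C7 each bear a doubly bonded oxygen. In `N[O:6][CH:9]=O`, the new C9-O6 bond gives C9 the oxygen that carries the amino group, beside its hydrogen and its doubly bonded oxygen.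

Both barriers are electronic energies in the gas phase, counted from the minimum at the reactant end of the path, on geometries from B3LYP-D3(BJ)/def2-SVP. This step's barrier is 91.5 kcal/mol at B3LYP/def2-SVP and 90.7 kcal/mol at B3LYP-D3(BJ)/def2-SVP: it moves by -0.8 kcal/mol. Over 95 steps of the class, computed alike, that change has a median of -0.6 kcal/mol; its middle eight tenths run from -1.2 kcal/mol to 0.0 kcal/mol: this step lies inside that span. Take the barrier at B3LYP/def2-SVP of a next step computed alike and add the median of its class; the barrier at B3LYP-D3(BJ)/def2-SVP should lie within 0.6 kcal/mol of that: in the class itself that held for eight of ten or more of the steps. Taken as it is, this step's barrier at B3LYP/def2-SVP misses the one at B3LYP-D3(BJ)/def2-SVP by 0.8 kcal/mol; the sum with the median, 90.9 kcal/mol, is 0.2 kcal/mol off, within the allowance. The 95 steps counted include this step.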